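We begin with the bonds that have to be made, and we put both molecules on the board with their labels: the diene `C/[CH:2]=[CH:6]/[CH:4]=[CH2:3]` and the aldehyde `c1cc(C[CH:5]=[O:9])co1`. Two new bonds have to form, and each of them joins one end of the diene to one atom of the carbonyl group. On the diene, C2 carries the methyl group and C3 is the methylene end. On the aldehyde, C5 carries the chain to the furan ring and O9 is the carbonyl oxygen. No bond is lost outright, yet the drawing asks for a shift: C5-O9 drops to a single bond, C2-C6 and C4-C3 drop to single bonds, and C6-C4 rises to a double bond.

Let us look at how the ends can pair. In the ortho pairing, `C/[CH:2]=[CH:6]/[CH:4]=[CH2:3].c1cc(C[CH:5]=[O:9])co1>>C[C@@H:2]1[CH:6]=[CH:4][CH2:3][O:9][C@H:5]1Cc1ccoc1`, C2-C5 and C3-O9 form, and the methyl group and the chain land on neighbouring ring carbons. In the meta pairing, `C/[CH:2]=[CH:6]/[CH:4]=[CH2:3].c1cc(C[CH:5]=[O:9])co1>>C[C@@H:2]1[CH:6]=[CH:4][CH2:3][C@@H:5](Cc2ccoc2)[O:9]1`, C3-C5 and C2-O9 form, and O9 stands between the two carbons that carry them. Each pairing then goes by two names, exo and endo, with the same bonds, and we write down four products: exo ortho gives `C[C@@H]1C=CCO[C@H]1Cc1ccoc1`, exo meta `C[C@@H]1C=CC[C@@H](Cc2ccoc2)O1`, endo ortho `C[C@H]1C=CCO[C@H]1Cc1ccoc1` and endo meta `C[C@@H]1C=CC[C@H](Cc2ccoc2)O1`. Every one of them holds a ring of six atoms, and within a pairing the two products are stereoisomers.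

Three questions stand open. How far has each new bond come at its transition state? How high is each barrier? Does anything about the products go along with those barriers?

We walk the four paths in turn. At each transition state the reacting atoms form a ring of six atoms. For the progress of a bond we need one convention: bond orders are Wiberg bond orders in the IAO basis, at B3LYP-D3(BJ)/def2-SVP.

We start with exo ortho. The optimised structure has C2-C5 at 2.09 Å and C3-O9 at 1.99 Å at the transition state of the exo ortho path. We read the progress there: C2-C5 stands at 46% of its change in bond order, and C3-O9 stands at 39% of its change in bond order. Exo meta makes the other pair of bonds, and the computed structure has C3-C5 at 2.01 Å and C2-O9 at 2.09 Å at the transition state of the exo meta path. On this path, C3-C5 stands at 50% of its change in bond order, and C2-O9 stands at 33% of its change in bond order. Now we turn to the endo names. Endo ortho shows C2-C5 at 2.05 Å and C3-O9 at 2.00 Å at the transition state of the endo ortho path. Here, C2-C5 stands at 48% of its change in bond order, and C3-O9 stands at 39% of its change in bond order. Endo meta comes to C3-C5 at 1.97 Å and C2-O9 at 2.12 Å at the transition state of the endo meta path. Once again we read the progress: C3-C5 stands at 52% of its change in bond order, and C2-O9 stands at 31% of its change in bond order.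

All four saddle points are on the board. Now the barriers. The setting, unless another is named: electronic energy, ωB97M-V/def2-TZVP//B3LYP-D3(BJ)/def2-SVP, the gas phase, with a barrier measured from the separated molecules. From the calculation, in rising order of the barrier in electronic energy above the separated molecules at ωB97M-V/def2-TZVP//B3LYP-D3(BJ)/def2-SVP in the gas phase: the endo meta path, 21.5 kcal/mol, and the exo meta path, 22.0 kcal/mol, about the same; the endo ortho path, 25.4 kcal/mol; the exo ortho path, 26.9 kcal/mol. We stay with the two meta paths for a moment: the barrier in electronic energy above the separated molecules at ωB97M-V/def2-TZVP//B3LYP-D3(BJ)/def2-SVP in the gas phase of the endo meta path and that of the exo meta path lie 0.5 kcal/mol apart, which counts as about the same. The endo meta path and the exo meta path lie too close to name a winner.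

Next we ask what sets the transition states apart, one question at a time. Where does each one stand between the reactants and the product? The transition state is central in all four paths. Which new bond has come further on the endo meta path? At the transition state of the endo meta path, C2-O9 is less advanced than C3-C5. Then we set the ortho paths beside the endo meta path. For endo ortho, the barrier in electronic energy above the separated molecules at ωB97M-V/def2-TZVP//B3LYP-D3(BJ)/def2-SVP in the gas phase of the endo ortho path lies 3.9 kcal/mol above that of the endo meta path. For exo ortho, the barrier in electronic energy above the separated molecules at ωB97M-V/def2-TZVP//B3LYP-D3(BJ)/def2-SVP in the gas phase of the exo ortho path lies 5.4 kcal/mol above that of the endo meta path.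

Now the reaction energies. In the calculation, in rising order of the reaction energy in electronic energy between the separate, relaxed molecules of the two sides at ωB97M-V/def2-TZVP//B3LYP-D3(BJ)/def2-SVP in the gas phase: the endo meta path, -29.2 kcal/mol; the exo meta path, -28.1 kcal/mol; the endo ortho path, -26.4 kcal/mol, and the exo ortho path, -26.3 kcal/mol, about the same. Does the reaction energy go along with the barrier here? Among the four paths, in every pair that differs in both, the lower barrier in electronic energy above the separated molecules at ωB97M-V/def2-TZVP//B3LYP-D3(BJ)/def2-SVP in the gas phase goes with the lower reaction energy between the separate, relaxed molecules of the two sides; in one further pair the barrier differs though the reaction energy does not.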